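`CC(=O)[CH:2]=[N+:9]=[N-:8].FC(F)(F)[N:6]=[CH2:7]`

Five atoms, C2, N9, N8, N6 and C7, make up the ring at the saddle point in which the bonds of this step change, and the reaction as drawn is `CC(=O)[CH:2]=[N+:9]=[N-:8].FC(F)(F)[N:6]=[CH2:7]>>CC(=O)[C@H:2]1[N:9]=[N:8][N:6](C(F)(F)F)[CH2:7]1`. As drawn, from left to right, this step is a 1,3-dipolar cycloaddition of a diazo compound to an imine. The diazo compound is `CC(=O)[CH:2]=[N+:9]=[N-:8]`. Three of the reacting atoms belong to it: C2, N9 and N8, joined in a chain. C2 carries one hydrogen and an acetyl group, and the carbonyl carbon of that group stands directly next to the reacting carbon. A double bond joins C2 to N9. As drawn, N9 bears a formal positive charge and the terminal N8 a formal negative charge. The imine is `[CH2:7]=[N:6]C(F)(F)F`. It supplies the other two reacting atoms, C7 and N6, which are joined by a double bond. C7 is a methylene end with two hydrogens and no other group. N6 bears the trifluoromethyl group, whose carbon holds three fluorine atoms and stands directly on the reacting nitrogen. The product is `CC(=O)[C@@H:2]1[CH2:7][N:6](C(F)(F)F)[N:8]=[N:9]1`. Between the two molecules, two bonds form. The new bond C2-C7 joins the two carbons, and the new bond N8-N6 joins the terminal nitrogen of the diazo compound to the imine nitrogen. No bond breaks. C2-N9 drops to a single bond, and C7-N6 drops to a single bond. N9-N8 is drawn as a double bond on both sides of the arrow. In the product, C2 is bonded to N9 and C7, N9 to N8, N8 to N6, and N6 to C7, which closes the ring. Both formal charges are gone from the drawn product. C2 keeps its hydrogen and its acetyl group and is a stereocentre as drawn. C7 remains a methylene, now within the ring, and N6 keeps the trifluoromethyl group and carries three single bonds. Energies are electronic, at B3LYP-D3(BJ)/def2-SVP in the gas phase, counted from the complex of the two partners; how far a bond has come means the share made of its change in Wiberg bond order between the path's two ends. This step's barrier is 20.9 kcal/mol and its reaction energy -11.3 kcal/mol. The saddle point has C2-C7 at 1.97 Å (bond order 0.51) and N8-N6 at 2.30 Å (bond order 0.26). There the two forming bonds have come 37% of their way on the mean; in its class, 53 steps computed alike, the median is 37% and eight of ten lie between 33% and 41%: this step lies inside that span. Of these steps the half with a reaction energy of -14.6 kcal/mol or under has its saddle points at a median of 34%, the other half at 40%: in this class the bonds have come less far at the saddle points of the more downhill steps; this step is of the less downhill half. Over 154 classes computed alike the classes' saddle points lie at a median of 26% in the most downhill third of the classes, by their median reaction energies (-108.0 kcal/mol to -35.0 kcal/mol), of 39% in the middle third and of 51% in the third at the uphill end (-10.0 kcal/mol to +38.3 kcal/mol); this step's class, at -14.6 kcal/mol, stands in the middle third; for related steps textbooks know this direction, the more downhill the earlier the saddle point, as the Hammond postulate. Over the steps of this step's class the bond in C2-C7's place is the further along at the saddle point in 60 of every 100, the one in N8-N6's place in 0; in 40 the two are level or no call can be made; in this step C2-C7 is the further along. A next step of this step's class has 4 points to allow for around the class's median: eight of ten or more of its steps keep within that; less far the more downhill that next step is.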